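`c1ccc(C[C@H:4]([CH:6]=[CH2:7])[S:1][C:9]#[N:3])cc1`

Six atoms make up the ring in which the bonds change at the saddle point, namely S1, C9, N3, C7, C6 and C4, in the step `c1ccc(C[C@H:4]([CH:6]=[CH2:7])[S:1][C:9]#[N:3])cc1>>c1ccc(C/[CH:4]=[CH:6]\[CH2:7][N:3]=[C:9]=[S:1])cc1`. As drawn, from left to right, this step is a [3,3]-sigmatropic rearrangement of an allylic cyanate or thiocyanate to an isocyanate or isothiocyanate. In the reactant, the sulfur S1 is bonded to the cyano carbon C9 and to C4, and C4 carries the benzyl group and the vinyl group whose carbons are C6 and C7. In the product, N3 is bonded to the terminal carbon C7, and the sulfur is bonded to C9 alone. The bond N3-C7 forms and the bond S1-C4 breaks. C4-C6 rises to a double bond and C6-C7 drops to a single bond. C9-S1 rises to a double bond, and N3-C9 is drawn triple on the left and double on the right.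

The saddle point and the minima on both sides were optimised at B3LYP-D3(BJ)/def2-SVP, and every other level in this discussion is a single point on those geometries. What does the height of this one saddle point come to when the level changes? How large is the shift at each level, and in which direction? And what is the reaction energy at each level? What follows concerns this one saddle point and these levels alone, and it ranks none of them.

Throughout, energies are given in electronic energy at B3LYP-D3(BJ)/def2-SVP in the gas phase, unless something else is named, and a barrier is counted from the reactant at its lowest located minimum. The shifts come first, each counted from the level of the optimisation. Of the four single-point levels, two keep the basis set of the optimisation. From B3LYP-D3(BJ)/def2-SVP to B3LYP/def2-SVP//B3LYP-D3(BJ)/def2-SVP the barrier, counted from the reactant at its lowest located minimum, moves by 0.5 kcal/mol, which counts as about the same; both barriers are in electronic energy in the gas phase. From B3LYP-D3(BJ)/def2-SVP to ωB97X-D/def2-SVP//B3LYP-D3(BJ)/def2-SVP the barrier, counted from the reactant at its lowest located minimum, rises by 7.0 kcal/mol; both barriers are in electronic energy in the gas phase. The other two levels use another functional and another basis set. From B3LYP-D3(BJ)/def2-SVP to M06-2X/6-31G(d)//B3LYP-D3(BJ)/def2-SVP the barrier, counted from the reactant at its lowest located minimum, rises by 6.7 kcal/mol; both barriers are in electronic energy in the gas phase. From B3LYP-D3(BJ)/def2-SVP to ωB97M-V/def2-TZVP//B3LYP-D3(BJ)/def2-SVP the barrier, counted from the reactant at its lowest located minimum, rises by 9.0 kcal/mol; both barriers are in electronic energy in the gas phase.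

The barriers themselves can now be set out in the same order of levels. For the step as optimised, the calculation arrives at a barrier of 18.8 kcal/mol above the reactant at its lowest located minimum, in electronic energy at B3LYP-D3(BJ)/def2-SVP in the gas phase. Next in the order stands a barrier of 19.3 kcal/mol above the reactant at its lowest located minimum, in electronic energy at B3LYP/def2-SVP//B3LYP-D3(BJ)/def2-SVP in the gas phase. Then comes a barrier of 25.8 kcal/mol above the reactant at its lowest located minimum, in electronic energy at ωB97X-D/def2-SVP//B3LYP-D3(BJ)/def2-SVP in the gas phase. The third single point brings a barrier of 25.5 kcal/mol above the reactant at its lowest located minimum, in electronic energy at M06-2X/6-31G(d)//B3LYP-D3(BJ)/def2-SVP in the gas phase. The fourth closes the series with a barrier of 27.8 kcal/mol above the reactant at its lowest located minimum, in electronic energy at ωB97M-V/def2-TZVP//B3LYP-D3(BJ)/def2-SVP in the gas phase.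

Now the other end of the path: where does the product stand against the reactant at each level? The level of the optimisation yields a reaction energy of -11.2 kcal/mol between the reactant and the product, each at its lowest located minimum, in electronic energy at B3LYP-D3(BJ)/def2-SVP in the gas phase. The next in the order yields a reaction energy of -13.8 kcal/mol between the reactant and the product, each at its lowest located minimum, in electronic energy at B3LYP/def2-SVP//B3LYP-D3(BJ)/def2-SVP in the gas phase. After it stands a reaction energy of -11.5 kcal/mol between the reactant and the product, each at its lowest located minimum, in electronic energy at ωB97X-D/def2-SVP//B3LYP-D3(BJ)/def2-SVP in the gas phase. The third single point brings a reaction energy of -6.2 kcal/mol between the reactant and the product, each at its lowest located minimum, in electronic energy at M06-2X/6-31G(d)//B3LYP-D3(BJ)/def2-SVP in the gas phase. The series ends with a reaction energy of -2.7 kcal/mol between the reactant and the product, each at its lowest located minimum, in electronic energy at ωB97M-V/def2-TZVP//B3LYP-D3(BJ)/def2-SVP in the gas phase.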